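I start with the bonds to make: in `CCOC(=O)/[C:7](=[CH:3]\COC[CH:8]=[CH2:6])[CH:4]=[CH2:9]>>CCOC(=O)[C:7]1=[CH:4][CH2:9][CH2:6][C@H:8]2COC[C@@H:3]21`, C3-C8 and C9-C6 have to form. No bond breaks outright. C3 and C7 share a double bond, and so do C4 and C9, with C7 bonded to C4 between them. C8 and C6 carry the third double bond. A methylene, an oxygen and a second methylene link C3 to C8. The ester group stays on C7.

Now I write out the changes one at a time. C3-C7 drops to a single bond. C4-C9 drops to a single bond. C8-C6 drops to a single bond. C7-C4 rises to a double bond.

I count the rings in the product. C3, C7, C4, C9, C6 and C8 make a six-membered carbon ring. C3, C8, the two methylene carbons and the oxygen make a five-membered ring.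

The step drawn here, read from left to right, is an intramolecular Diels-Alder reaction.

I fix the structures next: the saddle point and the minima on both sides were optimised at B3LYP-D3(BJ)/def2-SVP. At that saddle point the ring fusion is trans. How high is the barrier? How much energy does the step release? How far do these numbers differ from level to level?

For the energies, unless something else is named, barriers are counted from the reactant at its lowest located minimum and given in electronic energy, in the gas phase, at B3LYP-D3(BJ)/def2-SVP. The calculation gives a barrier of 17.6 kcal/mol in electronic energy above the reactant at its lowest located minimum at B3LYP-D3(BJ)/def2-SVP in the gas phase. For the whole step I write down a -39.8 kcal/mol reaction energy in electronic energy between the reactant and the product, each at its lowest located minimum at B3LYP-D3(BJ)/def2-SVP in the gas phase.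

Now I change the level and keep the structures. Each further level is a single point on them. I take B3LYP/def2-SVP next. That single point yields a barrier of 22.7 kcal/mol in electronic energy above the reactant at its lowest located minimum at B3LYP/def2-SVP//B3LYP-D3(BJ)/def2-SVP in the gas phase. For the whole step it yields a -36.4 kcal/mol reaction energy in electronic energy between the reactant and the product, each at its lowest located minimum at B3LYP/def2-SVP//B3LYP-D3(BJ)/def2-SVP in the gas phase. As for the dispersion term, at B3LYP-D3(BJ)/def2-SVP, in electronic energy, the D3(BJ) dispersion term lowers the barrier, counted from the reactant at its lowest located minimum, by 5.1 kcal/mol.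

Then I go to PBE0-D3(BJ)/def2-SVP. This single point brings a barrier of 15.1 kcal/mol in electronic energy above the reactant at its lowest located minimum at PBE0-D3(BJ)/def2-SVP//B3LYP-D3(BJ)/def2-SVP in the gas phase. For the whole step it brings a -50.7 kcal/mol reaction energy in electronic energy between the reactant and the product, each at its lowest located minimum at PBE0-D3(BJ)/def2-SVP//B3LYP-D3(BJ)/def2-SVP in the gas phase. I set this barrier beside the one from the optimised level: with B3LYP-D3(BJ)/def2-SVP as the reference, PBE0-D3(BJ)/def2-SVP//B3LYP-D3(BJ)/def2-SVP gives a barrier, counted from the reactant at its lowest located minimum, that is 2.5 kcal/mol lower, in electronic energy in the gas phase.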